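Four bonds form or break in `CO[CH2:3][C:6](=[O:4])[NH2:5]>>[H]/[N:5]=[C:6]1\[O:4][C@@H:3]1OC.[H][H]`. The reactant is a primary amide with a methoxy-bearing methylene carbon next to the carbonyl group. The products are dihydrogen and a three-membered ring of two carbons and one oxygen, which carries an exocyclic imine and the methoxy group. C3-H3 breaks, N5-H5 breaks, H3-H5 forms and C3-O4 forms.

In the calculation the product end of the path is one complex in which the product molecules lie side by side.

Bond by bond, the Wiberg order (IAO basis, at B3LYP-D3(BJ)/def2-SVP) at the reactant end of the path, then at the transition state, then at the product end: H3-H5 0.00, 0.64, 0.98; C3-O4 0.07, 0.23, 0.79; C3-H3 0.93, 0.17, 0.00; N5-H5 0.91, 0.23, 0.01; C6-O4 1.75, 1.44, 1.05; C6-N5 1.20, 1.57, 1.89.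

C3-H3 is the bond from the methylene carbon to one of its hydrogens, and C3-O4 joins that carbon to the carbonyl oxygen to close the ring; of the bonds that form or break, C3-H3, which breaks, has come furthest at the transition state, 81% of its change in bond order, and C3-O4, which forms, least, 22%.

A synchronicity of 1 would mean that the bonds that form or break (H3-H5, C3-O4, C3-H3 and N5-H5) have all gone through the same share of their change in bond order at the transition state; it is 0.79, and the bonds that only change their order are not counted in it.

Again reactant end, transition state, product end of the path: the named atoms' IAO charges, at B3LYP-D3(BJ)/def2-SVP, in e: H3 0.10, -0.14, -0.04; C3 -0.08, 0.21, 0.22; O4 -0.46, -0.52, -0.39; C6 0.43, 0.37, 0.35; N5 -0.49, -0.55, -0.46; H5 0.26, 0.14, 0.02.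

H3 is the hydrogen that leaves the methylene carbon and ends up in dihydrogen beside the amide hydrogen H5. H3 is more negative at the transition state than at either end of the path: by 0.24 e than at the reactant end, by 0.10 e than at the product end.

C3 is the carbon that holds the methoxy group and sits next to the carbonyl carbon, and the largest shift toward positive charge among the named atoms on the way to the transition state is C3's: 0.29 e.

Added up over the changing bonds that end at one atom, the Wiberg orders at the reactant end of the path, at the transition state and at the product end come to: H3 (H3-H5 and C3-H3): 0.93, 0.81, 0.98, lowest at the transition state; C3 (C3-O4 and C3-H3): 1.00, 0.40, 0.79, lowest at the transition state.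

Of every 100 named atoms, in the steps computed for this set as this one was, that have two or more changing bonds and are more negative at the transition state than at either end of the path, the sum of these bonds' orders is lowest at the transition state, by 0.10 or more against both ends, in 95, neither lowest nor highest by that much in 5, and highest in 0; H3 is one of the 95 with the lowest sum at the transition state.

For this loss of dihydrogen from the amide with closure of the oxygen-containing ring, the computed path has a barrier of 90.5 kcal/mol in electronic energy above the minimum at the reactant end of the path at ωB97M-V/def2-TZVP//B3LYP-D3(BJ)/def2-SVP in the gas phase.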